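Reading off the drawing: a ketone carbon and an allylic alcohol sit at the reacting atoms of `[H]/N=C\[C:6](/C=[C:1](/C)[CH2:3][OH:7])=[O:4]>>[O:7]=[CH2:3].[H]/N=C\[C:6]1([OH:4])C=[C:1]1C`. A carbon-carbon bond forms, a hydrogen-oxygen bond forms, a carbon-carbon bond breaks, a hydrogen-oxygen bond breaks, a carbon-oxygen single bond becomes a double bond and a carbon-oxygen double bond becomes a single bond: this pattern the step shares with the other members of its class, steps that start from one molecule, all from two public data sets, all recomputed alike. Membership goes by the changing bonds and by which of them share an atom, not by what else the molecule bears; the largest member has 10 non-hydrogen atoms.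

The reactant is one open chain. C6 is the ketone carbon, double-bonded to O4, and it carries two further carbons: an imine carbon with a hydrogen on its nitrogen, and the alkene carbon that is double-bonded to C1. C1 bears a methyl group and the methylene carbon C3, and C3 holds the hydroxyl group, O7-H7. Across the chain, H7 changes oxygens: O7-H7 breaks and O4-H7 forms. C3-C1 breaks, and C6-C1 forms. C3-O7 rises to a double bond, and C6-O4 drops to a single bond. At the saddle point the reacting atoms C1, C3, O7, H7, O4 and C6 form a ring of six atoms. Two molecules come out. C3 and O7 leave as formaldehyde. The other is a cyclopropene: its new three-membered ring holds C6, C1 and the alkene carbon between them, with C6 now bearing a hydroxyl group and the imine carbon, and C1 bearing the methyl group.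

On geometries from B3LYP-D3(BJ)/def2-SVP throughout: electronic energies in the gas phase, with barriers from the minimum at the reactant end of the path. 75.2 kcal/mol at B3LYP-D3(BJ)/def2-SVP, 80.6 kcal/mol at ωB97M-V/def2-TZVP: this step's barrier moves by +5.4 kcal/mol between the two. Over 178 steps of the class, computed alike, that change has a median of +4.3 kcal/mol; its middle eight tenths run from +1.9 kcal/mol to +7.0 kcal/mol: this step lies inside that span. The barrier at ωB97M-V/def2-TZVP of a next step computed alike is estimated by its barrier at B3LYP-D3(BJ)/def2-SVP with the class's median added, give or take 2.7 kcal/mol: it held in eight of ten or more of these steps. Left as it stands, this step's 75.2 kcal/mol at B3LYP-D3(BJ)/def2-SVP lies 5.4 kcal/mol from its barrier at ωB97M-V/def2-TZVP; the sum with the median, 79.5 kcal/mol, is 1.1 kcal/mol off, within the allowance. This step is itself among the 178 steps counted.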